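`CC/[N:8]=[C:4](\c1cccnc1)[N:9](C)[C:3](C)=O`

The drawing puts an acetyl group and a methyl group on N9 and an ethyl group on N8, and C4, the carbon joined to both nitrogens, bears a pyridine ring: `CC/[N:8]=[C:4](\c1cccnc1)[N:9](C)[C:3](C)=O>>CC[N:8](/[C:4](c1cccnc1)=[N:9]/C)[C:3](C)=O`. As drawn, from left to right, this step is a 1,3-shift of an acyl group between the two nitrogens of an amidine. In the reactant `CC/[N:8]=[C:4](\c1cccnc1)[N:9](C)[C:3](C)=O`, C4 is double-bonded to N8 and single-bonded to N9. C3 is the carbonyl carbon of the acetyl group, and it bears a methyl group and a doubly bonded oxygen besides its bond to N9. The pyridine ring is joined to C4 through the ring carbon that is separated from the ring nitrogen by one further carbon. Read from left to right, C3-N8 forms and C3-N9 breaks: C3 passes from N9 to N8. N9-C4 rises to a double bond, and C4-N8 drops to a single bond. The product `CC[N:8]([C:3](C)=O)/[C:4](=[N:9]/C)c1cccnc1` is again an amidine, with N8 now the nitrogen that has three neighbours, namely C4, the methylene carbon of the ethyl group and C3. N9 in the product has two neighbours, C4 and its methyl carbon. Reactant and product are isomers. No structure was relaxed in a solvent model: each such model acts on the gas-phase geometries as they are; as its zero a barrier has the reactant at its lowest located minimum; the barriers told here are electronic energies, all at B3LYP-D3(BJ)/def2-SVP. In the gas phase this step's barrier is 30.2 kcal/mol; in a conductor-like polarizable continuum model of acetonitrile it is 28.1 kcal/mol: a change of -2.1 kcal/mol. With 86 steps of this class counted, the barrier shifts by a median of -2.1 kcal/mol, in eight of ten steps by -3.8 kcal/mol to -0.8 kcal/mol; this step, itself counted, lies within that span. Turning to a further step of this class, the estimate of the barrier in the conductor-like model of acetonitrile is the value in the gas phase less 2.1 kcal/mol; the margin on that is 1.7 kcal/mol, the farthest that the span runs from its median; the margin speaks of the shift alone and leaves open whether the continuum model is right; at 1.7 kcal/mol the margin is over half of the median's 2.1 kcal/mol: the rule says which way the barrier shifts rather than how far. Put to this step, the rule gives 30.2 kcal/mol less 2.1 kcal/mol, or 28.1 kcal/mol: to the tenth the barrier computed in the conductor-like model of acetonitrile; without the 2.1 kcal/mol of the rule the gap is 2.1 kcal/mol.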